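`C[C:4]#[N+:7][CH-:1][C:6](Oc1ccccc1)=[CH2:2]>>C[C:4]1=[N:7][CH:1]=[C:6](Oc2ccccc2)[CH2:2]1`

`C[Si](C)(C)C[C:6](=[CH2:2])[CH-:1][N+:7]#[C:4]C>>C[Si](C)(C)C[C:6]1=[CH:1][N:7]=[C:4](C)[CH2:2]1`

The pair shown is made of two reactions of a single class: each time, from left to right as drawn, a 1,5-electrocyclisation of a C-vinyl nitrile ylide.

Both members share one skeleton: a methyl group on C4, C4 triply bonded to N7, N7 joined to C1, C1 joined to C6, and C6 doubly bonded to the methylene end C2. That open chain stands on the left-hand side of each reaction, with a formal plus charge on N7 and a formal minus charge on C1. The right-hand side of each reaction is a five-membered ring with one nitrogen in it and no formal charges. The new bond is C4-C2, which closes the ring, and no bond is drawn as broken. C1-C6 rises to a double bond, C6-C2 drops to a single bond, and C4-N7 is triple on the left-hand side and double on the right-hand side.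

The one group that differs is the substituent on C6. In the phenoxy member it is a phenyl ring tied to C6 through an oxygen atom; in the (trimethylsilyl)methyl member it is a methylene carbon on C6 carrying a silicon atom with three methyl groups. On both sides the group sits directly on an atom whose bonds change: C6 is the atom shared by C1-C6 and C6-C2, and it is next to C2, one partner in the new bond.

The four reaction energies are electronic energies, computed for the gas phase; either member's reaction energy is a difference between the reactant and the product, each at its lowest located minimum: right-hand side less left-hand side; reaction energies are ranked with their signs, the more negative being the lower, and not ranked at 1.0 kcal/mol or less apart; structures are not part of the comparison: reactants and products are those optimised at B3LYP-D3(BJ)/def2-SVP for both levels.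

At B3LYP/def2-SVP the reaction energy of the phenoxy member is -38.0 kcal/mol and that of the (trimethylsilyl)methyl member -40.1 kcal/mol; the (trimethylsilyl)methyl member's reaction energy is the lower of the two, by 2.1 kcal/mol.

The phenoxy member has a reaction energy of -38.9 kcal/mol at B3LYP-D3(BJ)/def2-SVP, the (trimethylsilyl)methyl member one of -39.6 kcal/mol; with a difference of 0.7 kcal/mol no lower member is named.

On paper, the (trimethylsilyl)methyl member's reaction forwards and the phenoxy member's backwards add up to an exchange, whose energy is the (trimethylsilyl)methyl member's reaction energy less the phenoxy member's.

As the level changes, the phenoxy member's reaction energy shifts by -0.9 kcal/mol, the (trimethylsilyl)methyl member's by +0.5 kcal/mol; the difference was -2.1 kcal/mol and becomes -0.7 kcal/mol: a change of 1.4 kcal/mol.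

From 108 reactions of this class 121 pairs were formed and counted: a reaction energy shifts by 0.9 kcal/mol in the median, a difference by 0.5 kcal/mol (sizes only); eight in ten differences change by 0.9 kcal/mol at most; ranking is possible at B3LYP/def2-SVP for 87 pairs: at B3LYP-D3(BJ)/def2-SVP the ranking comes out the same in 78, opposite in none, too close to call in 9; this pair was itself counted for the class.

If a further pair from the class is to be judged, carry the difference at B3LYP/def2-SVP over unchanged; eight times out of ten the difference at B3LYP-D3(BJ)/def2-SVP lies within 0.9 kcal/mol of that; of the 87 ranked pairs the ranking survives in 78; single reaction energies are shifted more, but less than twice as much: 0.9 kcal/mol against 0.5 kcal/mol in the median; the 0.9 kcal/mol reflects how the differences scatter, not how accurate either level is.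

In this pair the difference changes by 1.4 kcal/mol, outside the rule's 0.9 kcal/mol; the (trimethylsilyl)methyl member lies lower at B3LYP/def2-SVP, while at B3LYP-D3(BJ)/def2-SVP no lower member can be named.

How often such an estimate holds was counted on some computed cases of the class; for further cases it may hold less often.

B3LYP-D3(BJ)/def2-SVP puts the reaction energies too high: on the same geometries ωB97M-V/def2-TZVP gives -47.1 kcal/mol for the phenoxy member and -48.5 kcal/mol for the (trimethylsilyl)methyl member.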